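The question: how far does the barrier of this step differ from one level of theory to the next, and what reaction energy goes with each level?

In `N#CC[CH:8]=[CH2:2].O=[N+]([O-])c1cccc([C:3](=[O:4])[O:1][OH:6])c1>>N#CC[C@H:8]1[CH2:2][O:6]1.O=[N+]([O-])c1cccc([C:3]([OH:4])=[O:1])c1`, C2 is the methylene end of the double bond, and C8 carries a methylene group that bears the cyano group. On the other partner, O6 is bonded to O1 and carries H6. O1 is bonded to the carbonyl carbon C3, O4 is the carbonyl oxygen, and C3 stands on a benzene ring with a nitro group meta to it. C2-O6, C8-O6 and H6-O4 are new bonds, while O6-H6 and O6-O1 break. C2-C8 drops to a single bond, C3-O4 drops to a single bond, and O1-C3 rises to a double bond.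

The step drawn here, read from left to right, is an epoxidation of an alkene by a peracid (the Prilezhaev reaction).

The saddle point and the minima on both sides were optimised at B3LYP-D3(BJ)/def2-SVP in the gas phase, and every other level is a single point on those geometries. What does each change of level do to the barrier of this saddle point? What barrier stands at each level?

What follows is electronic energy at B3LYP-D3(BJ)/def2-SVP in the gas phase wherever nothing else is named, with each barrier counted from the separated molecules.

Two of the other levels carry the same functional name as the geometry's own level, and they open the account. For the first of these two, in electronic energy in the gas phase, the change from B3LYP-D3(BJ)/def2-SVP to B3LYP/6-31G(d)//B3LYP-D3(BJ)/def2-SVP raises the barrier, counted from the separated molecules, by 1.1 kcal/mol (this shift includes the effect of dropping the dispersion correction). For the second, in electronic energy in the gas phase, the change from B3LYP-D3(BJ)/def2-SVP to B3LYP-D3(BJ)/def2-TZVP//B3LYP-D3(BJ)/def2-SVP raises the barrier, counted from the separated molecules, by 1.2 kcal/mol. The third level keeps the basis set of the geometry's own level, and here in electronic energy in the gas phase, the change from B3LYP-D3(BJ)/def2-SVP to PBE0-D3(BJ)/def2-SVP//B3LYP-D3(BJ)/def2-SVP raises the barrier, counted from the separated molecules, by 3.3 kcal/mol. Two levels remain, each with a functional of its own and the basis set of the second level. For the fourth, in electronic energy in the gas phase, the change from B3LYP-D3(BJ)/def2-SVP to M06-2X/def2-TZVP//B3LYP-D3(BJ)/def2-SVP raises the barrier, counted from the separated molecules, by 15.0 kcal/mol. For the fifth, in electronic energy in the gas phase, the change from B3LYP-D3(BJ)/def2-SVP to ωB97X-D/def2-TZVP//B3LYP-D3(BJ)/def2-SVP raises the barrier, counted from the separated molecules, by 10.6 kcal/mol.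

Now the barriers themselves, in the same order of levels. The calculation opens at the geometry's own level with a 13.5 kcal/mol barrier in electronic energy above the separated molecules at B3LYP-D3(BJ)/def2-SVP in the gas phase. Next stands a 14.6 kcal/mol barrier in electronic energy above the separated molecules at B3LYP/6-31G(d)//B3LYP-D3(BJ)/def2-SVP in the gas phase. The second single point yields a 14.7 kcal/mol barrier in electronic energy above the separated molecules at B3LYP-D3(BJ)/def2-TZVP//B3LYP-D3(BJ)/def2-SVP in the gas phase. The third has a 16.8 kcal/mol barrier in electronic energy above the separated molecules at PBE0-D3(BJ)/def2-SVP//B3LYP-D3(BJ)/def2-SVP in the gas phase. The fourth comes out with a 28.5 kcal/mol barrier in electronic energy above the separated molecules at M06-2X/def2-TZVP//B3LYP-D3(BJ)/def2-SVP in the gas phase. The fifth closes the series with a 24.1 kcal/mol barrier in electronic energy above the separated molecules at ωB97X-D/def2-TZVP//B3LYP-D3(BJ)/def2-SVP in the gas phase.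

What remains is the energy of the whole step, again level by level. The geometry's own level has a reaction energy in electronic energy between the separate, relaxed molecules of the two sides at B3LYP-D3(BJ)/def2-SVP in the gas phase that comes to -49.3 kcal/mol. Next stands a reaction energy in electronic energy between the separate, relaxed molecules of the two sides at B3LYP/6-31G(d)//B3LYP-D3(BJ)/def2-SVP in the gas phase that comes to -48.3 kcal/mol. The second single point yields a reaction energy in electronic energy between the separate, relaxed molecules of the two sides at B3LYP-D3(BJ)/def2-TZVP//B3LYP-D3(BJ)/def2-SVP in the gas phase that comes to -46.7 kcal/mol. The third has a reaction energy in electronic energy between the separate, relaxed molecules of the two sides at PBE0-D3(BJ)/def2-SVP//B3LYP-D3(BJ)/def2-SVP in the gas phase that comes to -54.7 kcal/mol. The fourth comes out with a reaction energy in electronic energy between the separate, relaxed molecules of the two sides at M06-2X/def2-TZVP//B3LYP-D3(BJ)/def2-SVP in the gas phase that comes to -54.1 kcal/mol. The fifth closes the series with a reaction energy in electronic energy between the separate, relaxed molecules of the two sides at ωB97X-D/def2-TZVP//B3LYP-D3(BJ)/def2-SVP in the gas phase that comes to -52.2 kcal/mol.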